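`CC[C@H:3]1[C:5](=O)[C:9](OC)=[C:6]1OC`

Read off the drawing: C3 carries an ethyl group and one hydrogen, C5 a carbonyl oxygen, C6 and C9 one methoxy group each. The step as drawn is `CC[C@H:3]1[C:5](=O)[C:9](OC)=[C:6]1OC>>CC/[CH:3]=[C:6](/OC)[C:9](OC)=[C:5]=O`. As drawn, from left to right, this step is an electrocyclic ring opening of a cyclobutenone to a vinylketene.

Left side: one ring of four carbons, holding a ketone and a ring double bond with a methoxy group at each end. Right side: an open chain, an alkene linked by a single bond to a ketene. C5-C3 breaks; this is the ring bond between the carbonyl carbon and the carbon with the ethyl group. No new connection between atoms appears. New on the product side: C6-C3 rises to a double bond, and C5-C9 rises to a double bond. C9-C6 drops to a single bond. C5 is now the central carbon of the ketene, with double bonds to C9 and to oxygen. The methoxy group on C9 now sits on the ketene, and the one on C6 on the alkene. C3 is a stereocentre on the left. On the right it is one end of C6-C3, drawn with the ethyl group and the C6 methoxy group on opposite sides of that double bond.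

Geometries, harmonic frequencies and energies are all computed at B3LYP-D3(BJ)/def2-SVP in the gas phase; both reaction energies are differences between the minima at the two ends of the path, product side less reactant side; in this class one molecule becomes another; each species counts as an ideal gas at 1 atm, 298.15 K. This step's reaction energy: 19.5 kcal/mol in electronic energy, 16.8 kcal/mol in free energy; the correction is -2.7 kcal/mol. The number of molecules stays the same, so translation and nearly all rotation carry over: the entropy term alone comes to -1.7 kcal/mol; zero-point energy and thermal enthalpy make up the other -1.0 kcal/mol of the correction. Class aside, over 550 computed steps in which one molecule becomes another, none larger than 23 non-hydrogen atoms, around a median of +0.7 kcal/mol, four in five of the corrections lie from -1.8 kcal/mol to +3.6 kcal/mol; without a class to go by, the estimate is the electronic reaction energy plus 0.7 kcal/mol, give or take 2.9 kcal/mol. The 127 steps counted for this class have their median correction at -1.6 kcal/mol, and four in five of the corrections lie between -2.4 kcal/mol and -0.8 kcal/mol; this step's own correction lies under that range. The finer rule puts the reaction energy in free energy of a further step of the class at its electronic reaction energy less 1.6 kcal/mol, margin 0.8 kcal/mol (how far that range reaches from its median); neither margin says how accurate a reaction energy is at this level: each measures the spread of the correction. The coarser rule, worked on this step, gives 20.2 kcal/mol where the calculation has 16.8 kcal/mol: 3.4 kcal/mol apart, outside the coarser rule's margin of 2.9 kcal/mol. By the class's rule the estimate is 19.5 kcal/mol less 1.6 kcal/mol, or 17.9 kcal/mol: a gap of 1.1 kcal/mol to the computed 16.8 kcal/mol, outside that rule's margin of 0.8 kcal/mol; of the two the class's rule lands nearer.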